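`CC(C)=[S:3].C1CC1[C:1](=[O:6])[O:4][OH:2]`

Let us begin with what sits where on the board. Two methyl groups sit on the thiocarbonyl carbon that carries S3. A cyclopropyl ring sits on C1, and C1 also bears O6 and O4. O4 is joined to O2, and O2 carries H2. Here is the step as we draw it: `CC(C)=[S:3].C1CC1[C:1](=[O:6])[O:4][OH:2]>>CC(C)=[S:3]=[O:2].C1CC1[C:1]([OH:6])=[O:4]`. As drawn, from left to right, this step is an oxidation of a thiocarbonyl compound at sulfur to a sulfine (a thiocarbonyl oxide) by a peracid. S3-O2 forms and H2-O6 forms, while O2-H2 breaks and O2-O4 breaks.

From these structures one would expect S3 to attack O2 with its lone pair. The forecaster reasoned that H2 should migrate from O2 to O6 during this attack. The forecaster thought that the real work should be the cleavage of O2-O4 coupled to the formation of S3-O2. The forecaster pictured the transfer of H2 as a relay that would accompany this main event. Proton transfer should complete only past the saddle point, and O2-O4 should change ahead of H2-O6. The forecaster concluded that the path should run in two stages, with oxygen transfer followed by a proton relay. The forecaster judged that the transition state should be central. The step should release energy, but the rearrangement of heavy atoms should weigh against that. The forecaster reasoned that the two methyl groups should make the soft sulfur a better donor, and it guessed its barrier from that attack on the peracid.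

Now we pick up the chalk and follow the path from the reactant end. The level is B3LYP-D3(BJ)/def2-SVP in the gas phase, the energies are given in electronic energy and a barrier is counted from the complex of the two partners, unless something else is named. Bond orders are Wiberg bond orders in the IAO basis and charges are IAO charges. Our eyes go to O2 and its neighbours S3, O4 and H2: at 1% of the stretch of the path in which the bonds change, the electronic energy at B3LYP-D3(BJ)/def2-SVP in the gas phase is 10.0 kcal/mol above the complex of the two partners, with S3-O2 at 2.58 Å (bond order 0.09), H2-O6 at 1.81 Å (0.08), O2-H2 at 0.99 Å (0.75), O2-O4 at 1.47 Å (0.90).

Next we turn to the top of the climb. Where does the transition state lie? The transition state is reached at 39% of the stretch of the path in which the bonds change. On the place of this saddle point, the blind forecast that the transition state would be central does not hold: judged by how far the bond changes have come at the transition state, 25% on average (under 40% early, over 60% late), the transition state is early; the per cent of the stretch says where it lies on the way, which is another measure. Looking at the two bonds that O2 must give up, O2-O4 is further along than O2-H2 at the transition state.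

How high is the saddle point? With the triple-zeta energies on these geometries, we write down a 22.4 kcal/mol barrier in electronic energy above the complex of the two partners at ωB97M-V/def2-TZVP//B3LYP-D3(BJ)/def2-SVP in the gas phase. For the path itself, our board carries a 15.7 kcal/mol barrier in electronic energy above the complex of the two partners at B3LYP-D3(BJ)/def2-SVP in the gas phase. The blind forecast of 12.0 kcal/mol for the barrier in electronic energy above the complex of the two partners at B3LYP-D3(BJ)/def2-SVP in the gas phase lies 3.7 kcal/mol under the calculated value.

Do the bonds change together or one after the other? The blind forecast that O2-O4 would change before H2-O6 along the path holds: along the path H2-O6 lags behind O2-O4. For the two bonds at H2, along the path H2-O6 and O2-H2 change together. Concerning the shape of the path, the blind forecast that the path would run in two stages does not hold: along the path the bonds change in one stage.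

We move on past the saddle point and look at H2, caught between O2 and O6: at 73% of the stretch of the path in which the bonds change, the electronic energy at B3LYP-D3(BJ)/def2-SVP in the gas phase is 7.9 kcal/mol above the complex of the two partners, with S3-O2 at 1.83 Å (bond order 0.83), H2-O6 at 1.60 Å (0.21), O2-H2 at 1.06 Å (0.64), O2-O4 at 2.14 Å (0.17). At 73% of that stretch the path is not yet at its end: the energy there lies 51.9 kcal/mol above the minimum at the product end of the path. The step has a reaction energy that comes to -44.0 kcal/mol in electronic energy between the minima at the two ends of the path at B3LYP-D3(BJ)/def2-SVP in the gas phase. Oxidised sulfur needs a larger basis than def2-SVP. On the same geometries the more reliable ωB97M-V/def2-TZVP gives this step a reaction energy of -54.8 kcal/mol.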